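The bonds at stake in `C[C@@H]1[C@H](c2ccccc2)[C@@H:4]2[CH:7]=[CH:9][C@H:6]1[C:1](=O)[O:5]2>>O=[C:1]=[O:5].C[C@@H]1[C@H](c2ccccc2)[CH:4]=[CH:7][CH:9]=[CH:6]1` are C6-C1 and C4-O5, the two links that tie the carbonyl carbon C1 and the oxygen O5 to the carbon skeleton, and both break in this step. C1 and O5 are bonded to each other, and C1 carries a second, doubly bonded oxygen, giving a three-atom unit that spans C6 and C4. One carbon path between those two atoms runs through C7 and C9, which share a double bond. The other path runs through two unlabelled carbons bonded to each other: C4 is joined to the one that bears a phenyl group, and C6 to the one that bears a methyl group. C4 and C6 each carry one hydrogen in the reactant. As the unit of C1, O5 and the carbonyl oxygen departs, O5-C1 rises to a double bond and the fragment becomes carbon dioxide. In the ring, C9-C7 drops to a single bond, C6-C9 rises to a double bond, and C7-C4 rises to a double bond. C4 and C6 now bear hydrogen and ring carbons alone. The remaining hydrocarbon is a six-membered carbon ring that carries two double bonds.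

A card (the numbers of one class's reactions, counted together) of this reaction's class rests on 30 reactions that we have computed ourselves; each is, as drawn, a retro-Diels-Alder loss of carbon dioxide from the bicyclic adduct of a 2-pyrone and an alkene; without exception they start from the adduct of 2-pyrone, methyl 2-pyrone-3-carboxylate or methyl 2-pyrone-5-carboxylate, and an alkene that bears two or three groups on its double bond. Energies are electronic energies at ωB97M-V/def2-TZVP//B3LYP-D3(BJ)/def2-SVP in the gas phase; a barrier counts from the minimum at the reactant end of the path. From 37.2 kcal/mol to 40.1 kcal/mol run the middle eight tenths of the card's barriers; the median of all is 38.5 kcal/mol. Estimating each member by the median of all the others gives a mean absolute error of 1.2 kcal/mol, and 93% of the members come out within two kcal/mol. The other members' median gives this reaction 38.5 kcal/mol. 38.3 kcal/mol is the barrier from this reaction's own calculation. This reaction's barrier falls inside the span of eight of ten of the card's barriers. 0.2 kcal/mol too high: so the estimate came out, a miss smaller than the card's mean error of 1.2 kcal/mol. At the saddle point, C6-C1 measures 1.77 Å to 1.85 Å in eight of ten of the card's reactions, 1.81 Å by the card's estimate and 1.77 Å in the calculation; C4-O5 measures 2.11 Å to 2.23 Å in eight of ten of the card's reactions, 2.17 Å by the card's estimate and 2.22 Å in the calculation.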